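Start with the drawing, `CO[C:10]1=[CH:4][C@@H:2]2[O:6][C:11](=O)[C@H:5]1[C:3](C(F)(F)F)=[C:9]2C>>CO[c:10]1[cH:4][cH:2][c:9](C)[c:3](C(F)(F)F)[cH:5]1.O=[C:11]=[O:6]`, and ask what sits where. C5 and C2 are the two bridgehead carbons of the reactant, and each carries one hydrogen. C5 is joined to the carbonyl carbon C11, to C10, which bears the methoxy group, and to C3, which bears the trifluoromethyl group. C2 is joined to O6, to C4 and to C9, which bears the methyl group. What must change? C5-C11 breaks and C2-O6 breaks, so C11 leaves with O6 and its carbonyl oxygen as carbon dioxide. The carbons that remain make up the benzene ring of `COc1ccc(C)c(C(F)(F)F)c1`.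

The step drawn here, read from left to right, is a retro-Diels-Alder loss of carbon dioxide from the bicyclic adduct of a 2-pyrone and an alkyne.

Nothing in that drawing gives an energy, so two questions stay open: how high the barrier stands and where the step ends. The forecaster reasoned that the step would run downhill, since two sigma bonds and a lactone carbonyl would give way to a benzene ring and carbon dioxide. The forecaster thought that the barrier would be tied to the stabilisation of the new ring, which would be only partly developed at the transition state.

What has to be settled before a number can mean anything? Barriers are counted from the reactant at its lowest located minimum; unless something else is named they are given in electronic energy, in the gas phase, at ωB97M-V/def2-TZVP//B3LYP-D3(BJ)/def2-SVP. How high is the barrier itself? The calculation arrives at a 21.0 kcal/mol barrier in electronic energy above the reactant at its lowest located minimum at ωB97M-V/def2-TZVP//B3LYP-D3(BJ)/def2-SVP in the gas phase. The blind forecast of 27.0 kcal/mol for the barrier in electronic energy above the reactant at its lowest located minimum at ωB97M-V/def2-TZVP//B3LYP-D3(BJ)/def2-SVP in the gas phase came out 6.0 kcal/mol too high.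

Is that figure tied to one method? Keeping the structures of the saddle point and of the minima on both sides as B3LYP-D3(BJ)/def2-SVP gave them, the barrier in electronic energy above the reactant at its lowest located minimum in the gas phase is 16.1 kcal/mol at B3LYP-D3(BJ)/def2-SVP, 14.6 kcal/mol at B3LYP-D3(BJ)/def2-TZVP, 18.7 kcal/mol at PBE0-D3(BJ)/def2-TZVP, 21.3 kcal/mol at ωB97X-D/def2-SVP and 21.0 kcal/mol at ωB97M-V/def2-TZVP. How far do three of them stand from the level that supplied the geometries? Set against B3LYP-D3(BJ)/def2-SVP, B3LYP-D3(BJ)/def2-TZVP//B3LYP-D3(BJ)/def2-SVP lowers the barrier, counted from the reactant at its lowest located minimum, by 1.5 kcal/mol, both in electronic energy in the gas phase. Next, set against B3LYP-D3(BJ)/def2-SVP, PBE0-D3(BJ)/def2-TZVP//B3LYP-D3(BJ)/def2-SVP raises the barrier, counted from the reactant at its lowest located minimum, by 2.6 kcal/mol, both in electronic energy in the gas phase. Finally, set against B3LYP-D3(BJ)/def2-SVP, ωB97X-D/def2-SVP//B3LYP-D3(BJ)/def2-SVP raises the barrier, counted from the reactant at its lowest located minimum, by 5.2 kcal/mol, both in electronic energy in the gas phase.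

Where does the step lead, then? The path has a -47.7 kcal/mol reaction energy in electronic energy between the minima at the two ends of the path at ωB97M-V/def2-TZVP//B3LYP-D3(BJ)/def2-SVP in the gas phase. It also has a -52.6 kcal/mol reaction energy in electronic energy between the minima at the two ends of the path at B3LYP-D3(BJ)/def2-SVP in the gas phase. The calculation reaches a -40.1 kcal/mol reaction energy in electronic energy between the separate, relaxed molecules of the two sides at ωB97M-V/def2-TZVP//B3LYP-D3(BJ)/def2-SVP in the gas phase. The blind forecast of -55.0 kcal/mol for the reaction energy in electronic energy between the separate, relaxed molecules of the two sides at ωB97M-V/def2-TZVP//B3LYP-D3(BJ)/def2-SVP in the gas phase came out 14.9 kcal/mol too low.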